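On seeing the structures, the forecaster pictured a single sigmatropic shift in which the three-membered ring would act as a two-carbon unit. The starting material is `[H]/[N:1]=[N:6]\[O:8][CH2:5][CH:7]1C[CH2:4]1`, in which a diazene nitrogen, N6, carries an oxygen, O8, that is bound to the methylene carbon C5. C5 is attached to C7, a carbon of a cyclopropane ring, and C4 is one of the ring neighbours of C7. The product is `[H]/[N:1]=[N+:6](\[O-:8])[CH2:4]C[CH:7]=[CH2:5]`, an open chain with a terminal alkene and with a formal positive charge on N6 and a formal negative charge on O8. Read off the drawings, C4-N6 forms, C7-C4 breaks and C5-O8 breaks, while C7-C5 rises to a double bond. The reacting atoms N6, O8, C5, C7 and C4 make up a five-membered array at the transition state.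

The forecaster reasoned that the lone pair on N6 would serve as the nucleophilic terminus of this array. It thought the diazene nitrogen a middling nucleophile and the oxygen a poor leaving group, so that the electronic reorganisation should be costly. Against this, the forecaster argued that opening the small ring and making the azoxy unit should pull the step energetically toward the product. The forecaster inferred a barrier from the balance of these two considerations and from the count of two breaking bonds against one forming bond. For the ring bond, the forecaster expected an appreciable stretch that would stop short of rupture, since the ring should resist opening until the nitrogen is close. The new bond to nitrogen was expected to be still long, since it would join a carbon to a lone pair in an open array of this kind. The forecaster assumed that breaking and forming would run roughly in parallel, and it reasoned that the pull toward the product should be offset by the difficulty of rehybridising C4. From this the forecaster concluded that the saddle point should lie in the middle of the path.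

The geometry comes before the energy. In the optimised reactant the ring bond appears as C7-C4 at 1.51 Å at the reactant end of the path, and the saddle point has C7-C4 at 1.95 Å at the transition state. The forecast of 1.95 Å for C7-C4 is exactly the calculated value and counts as a hit. The bond to nitrogen is found as C4-N6 at 2.35 Å, against C4-N6 at 1.50 Å at the product end of the path. For this distance, the blind forecast of 2.20 Å for C4-N6 at the transition state is 0.15 Å shorter than the calculated value and counts as a hit. The third bond, on which nothing was ventured, stands as C5-O8 at 1.43 Å at the reactant end of the path and as C5-O8 at 2.16 Å at the transition state.

Lengths alone do not say how much bonding remains. A convention is needed here: charges are IAO charges and bond orders are Wiberg bond orders in the IAO basis, at B3LYP-D3(BJ)/def2-SVP. On this scale C4-N6 has covered 24% of the way to its product bond order at the transition state, and C7-C4 has covered 52% of the way to its product bond order. For the bond to oxygen, C5-O8 has covered 68% of the way to its product bond order. Breaking thus runs ahead of forming, rather than roughly in parallel with it as the forecaster had assumed. Over the set, the three forming and breaking bonds have made 48% of their change in bond order on average. On the place of the saddle point along the path, the blind forecast that the transition state would be central holds: the saddle point is central.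

There remains the height of the saddle point. As to how energies are counted, unless something else is named, an energy here is an electronic energy at ωB97M-V/def2-TZVP on geometries from B3LYP-D3(BJ)/def2-SVP in the gas phase, and a barrier is counted from the minimum at the reactant end of the path. The two ends of the path are separated by a reaction energy of -4.6 kcal/mol in electronic energy between the minima at the two ends of the path at ωB97M-V/def2-TZVP//B3LYP-D3(BJ)/def2-SVP in the gas phase. The calculation assigns this rearrangement a barrier of 66.9 kcal/mol in electronic energy above the minimum at the reactant end of the path at ωB97M-V/def2-TZVP//B3LYP-D3(BJ)/def2-SVP in the gas phase. The blind forecast of 33.0 kcal/mol for the barrier in electronic energy above the minimum at the reactant end of the path at ωB97M-V/def2-TZVP//B3LYP-D3(BJ)/def2-SVP in the gas phase lies 33.9 kcal/mol under the calculated value.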